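`C/[CH:9]=[CH:2]/[CH:8]=[CH:1]/Cl.C1COC([CH:5]=[O:3])O1`

Student: What happens to this reaction when the group on the aldehyde carbon is exchanged?

Tutor: Begin with the single change. C5, the carbonyl carbon of the aldehyde, bears a difluoromethyl group in one member and a 1,3-dioxolan-2-yl group in the other, and the rest of the two reactions is identical. Here is the 1,3-dioxolan-2-yl member as drawn: `C/[CH:9]=[CH:2]/[CH:8]=[CH:1]/Cl.C1COC([CH:5]=[O:3])O1>>C[C@@H:9]1[CH:2]=[CH:8][C@H:1](Cl)[C@@H:5](C2OCCO2)[O:3]1`. The diene is `C/C=C/C=C/Cl` in both members, and its partners are `O=CC1OCCO1` and `O=CC(F)F`.

Read the bonds off the drawing. Two bonds form, C1-C5 and C9-O3, and they close a ring of six atoms. C5-O3 drops to a single bond, C8-C2 rises to a double bond, and C1-C8 and C2-C9 each drop to a single bond. The varied group therefore sits directly on an atom that gains a bond. That leaves three open questions. How high is the barrier in each member? What do the two transition states look like? Where does each reaction end?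

Take the barrier. Here the level is ωB97M-V/def2-TZVP//B3LYP-D3(BJ)/def2-SVP in the gas phase, energies are told in electronic energy and a barrier is measured from the separated molecules, save where something else is named. Across this pair, from the difluoromethyl member to the 1,3-dioxolan-2-yl member the barrier in electronic energy above the separated molecules at ωB97M-V/def2-TZVP//B3LYP-D3(BJ)/def2-SVP in the gas phase goes down by 2.6 kcal/mol, from 19.4 kcal/mol to 16.8 kcal/mol.

Now look at the transition states, each of them exo, with the reacting atoms forming a ring of six. The group stands on C5, so the bond to ask about next is the one that C5 gains. The optimised structures have C1-C5 measuring 2.09 Å at the transition state of the difluoromethyl member, against C1-C5 measuring 2.06 Å at the transition state of the 1,3-dioxolan-2-yl member.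

Then comes C9-O3, which joins the methyl-bearing end of the diene to the aldehyde oxygen. The bond orders are of Wiberg's kind, in the IAO basis, at B3LYP-D3(BJ)/def2-SVP. How long is C9-O3 in each member, and what share of its change in bond order has each new bond made? Here the two members are about the same in the C9-O3 distance, the share of its change in bond order that C1-C5 has made and the share of its change in bond order that C9-O3 has made, all at the transition state.

Next, the end of the path. The products are `C[C@@H]1C=C[C@H](Cl)[C@@H](C(F)F)O1` and `C[C@@H]1C=C[C@H](Cl)[C@@H](C2OCCO2)O1`, and for these two, the reaction energy in electronic energy between the separate, relaxed molecules of the two sides at ωB97M-V/def2-TZVP//B3LYP-D3(BJ)/def2-SVP in the gas phase for the difluoromethyl member, -32.3 kcal/mol, and that for the 1,3-dioxolan-2-yl member, -33.2 kcal/mol, are about the same.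

Last, set this second pair of barriers beside the pair you saw earlier: the barrier in electronic energy above the separated molecules at B3LYP-D3(BJ)/def2-SVP in the gas phase for the difluoromethyl member, 12.2 kcal/mol, is higher than that for the 1,3-dioxolan-2-yl member, 10.2 kcal/mol.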